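`FC(F)(F)O[C:9]1=[CH:5][CH2:4]O[CH2:6]1>>FC(F)(F)O[c:9]1[cH:5][cH:4]o[cH:6]1.[H][H]`

`Clc1ccccc1[C:9]1=[CH:5][CH2:4]O[CH2:6]1>>Clc1ccccc1-[c:9]1[cH:5][cH:4]o[cH:6]1.[H][H]`

Read from left to right, both reactions drawn here are of one class: each is a loss of dihydrogen from a five-membered ring (a 1,4-elimination across the ring).

What stays the same in the trifluoromethoxy member and the 2-chlorophenyl member is the dihydrofuran ring: C9, C5, C4, the ring oxygen and C6, closed by C6-C9, with a double bond between C5 and C9. C4 and C6 are both bonded to the ring oxygen, and each carries two hydrogens. The reacting atoms are shared as well. H4-C4 breaks, C6-H6 breaks, and H4-H6 forms. Inside the ring, C5-C9 drops to a single bond, C4-C5 rises to a double bond, and C9-C6 rises to a double bond. The products of each reaction are a furan, still carrying its group on C9, and dihydrogen. The one change is that group. The trifluoromethoxy member has a trifluoromethyl group tied through an oxygen atom to C9. The 2-chlorophenyl member has a benzene ring tied directly to C9, with chlorine on the ring carbon next to the point of attachment. For later: C9 holds no hydrogen. It is bonded directly to C6, which gives up H6, and C5 stands between it and C4, which gives up H4.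

Either member's barrier starts from the reactant at its lowest located minimum; which barrier is the lower is said only for gaps over 1.0 kcal/mol; no structure is optimised anew for either level: the geometries are those of B3LYP-D3(BJ)/def2-SVP; electronic energy and the gas phase apply to every barrier here. At M06-2X/def2-TZVP the calculation gives 57.8 kcal/mol for the trifluoromethoxy member and 54.8 kcal/mol for the 2-chlorophenyl member: the 2-chlorophenyl member has the lower barrier, by 3.0 kcal/mol. At ωB97M-V/def2-TZVP the barrier is 55.9 kcal/mol for the trifluoromethoxy member and 53.1 kcal/mol for the 2-chlorophenyl member: the two lie 2.8 kcal/mol apart, and the 2-chlorophenyl member has the lower barrier. The change from M06-2X/def2-TZVP to ωB97M-V/def2-TZVP moves the trifluoromethoxy member's barrier by -1.9 kcal/mol and the 2-chlorophenyl member's by -1.7 kcal/mol: the gap (the 2-chlorophenyl member's barrier less the trifluoromethoxy member's) goes from -3.0 kcal/mol to -2.8 kcal/mol and so moves by 0.2 kcal/mol. Over 213 counted pairs, made of 178 reactions of this class, 1.1 kcal/mol is the median size of a barrier's move and 0.1 kcal/mol that of a gap's; eight of ten gaps move by 0.2 kcal/mol or less; 75 of the pairs have a gap that is called at M06-2X/def2-TZVP: at ωB97M-V/def2-TZVP the order is kept in 65 of these, turned round in none and too close to call in 10; this pair is among those counted. Should a further pair of this class come up, the gap at ωB97M-V/def2-TZVP is estimated as the gap at M06-2X/def2-TZVP, plus or minus 0.2 kcal/mol in eight cases of ten; against a gap's 0.1 kcal/mol, a barrier's own median move is 1.1 kcal/mol: twice as much or more; these numbers are on the change of level alone, not on how true either level is. Here the gap moves by 0.2 kcal/mol, which is within the allowance of 0.2 kcal/mol; the pair's order holds: the 2-chlorophenyl member has the lower barrier at M06-2X/def2-TZVP and at ωB97M-V/def2-TZVP.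

How often such an estimate holds was counted on some computed cases of the class; for further cases it may hold less often.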